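Let us put on the board what the forecaster could see: the two structures, the bonds that change, and the question asked. It saw no energy, no length and no charge from any calculation.

The reactant is `O[c:3]1[n:8][c:5]([NH2:2])[nH:1][cH:7]1`, a ring of five atoms with an amino group on C5, a hydroxyl group on C3 and a hydrogen on N1. The product is `[H]/[N:1]=[CH:7]/[C-:3](O)[N+:8]#[C:5][NH2:2]`, an open chain. Reading the drawings, C5-N1 breaks and no new bond takes its place. C7-N1 rises to a double bond, C5-N8 rises to a triple bond, C3-C7 drops to a single bond, C3 carries a formal negative charge, N8 a formal positive one, and the hydrogen on N1 stays where it is.

How does the forecaster get from there to its guesses? The forecaster reasoned that opening the ring destroys the delocalized six-electron system. It reasoned that nothing in the open chain pays that loss back. The climb should therefore be steep, and the top should come only once the breaking bond has stretched a great deal. The forecaster thought the amino lone pair would help C5 as the bond to N1 stretches, and it expected this help to shift the barrier only at the margin. The hydroxyl group on C3 was thought to do nothing useful for the developing negative charge.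

Now we let the calculation speak, geometry before energy. It gives C5-N1 measuring 1.36 Å at the reactant end of the path and then C5-N1 measuring 2.24 Å at the transition state. For what comes next we need a convention: the bond orders are of Wiberg's kind, in the IAO basis and the charges are IAO charges, at B3LYP-D3(BJ)/def2-SVP. At the saddle point the calculation gives a C5-N1 bond order of 0.32 at the transition state, and C5-N1 stands at 80% of its change in bond order. Around what was the ring we find a C7-N1 bond order of 1.72 and a C3-C7 bond order of 1.15. On the other side of the cut the calculation gives an N2-C5 bond order of 1.42 and an N8-C3 bond order of 1.50. The two atoms that part are worth a look as well. For C5 the calculation gives a charge of 0.30 e on C5 at the reactant end of the path and a charge of 0.06 e on C5 at the transition state. For N1 it gives a charge of -0.26 e on N1 at the reactant end of the path and a charge of -0.40 e on N1 at the transition state. As for the course of the path, the path runs in one stage.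

How high is it? A word on the energies: unless something else is named, an energy here is an electronic energy at ωB97M-V/def2-TZVP on geometries from B3LYP-D3(BJ)/def2-SVP in the gas phase, and a barrier is counted from the minimum at the reactant end of the path. The calculation gives a barrier of 56.0 kcal/mol in electronic energy above the minimum at the reactant end of the path at ωB97M-V/def2-TZVP//B3LYP-D3(BJ)/def2-SVP in the gas phase. For the step as a whole it gives a reaction energy of 53.1 kcal/mol in electronic energy between the minima at the two ends of the path at ωB97M-V/def2-TZVP//B3LYP-D3(BJ)/def2-SVP in the gas phase.

We go through the guesses one by one. On the position of the saddle point: the blind forecast that the transition state would be late holds: the transition state is late. On the breaking bond: the blind forecast of 2.05 Å for C5-N1 at the transition state came out 0.19 Å too short. On the height: the blind forecast of 66.0 kcal/mol for the barrier in electronic energy above the minimum at the reactant end of the path at ωB97M-V/def2-TZVP//B3LYP-D3(BJ)/def2-SVP in the gas phase came out 10.0 kcal/mol too high.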